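Which bonds have to be made and which broken in `CC(=O)[C:5]#[N+:6][O-:3].c1ccc([C:9]#[CH:8])nc1>>CC(=O)[c:5]1[n:6][o:3][c:9](-c2ccccn2)[cH:8]1`?

As drawn, from left to right, this step is a 1,3-dipolar cycloaddition of a nitrile oxide to an alkyne.

Two bonds form, C5-C8 and O3-C9, and no pair of bonded atoms comes apart. C5-N6 and C8-C9 are triple bonds on the left and bonds of the new ring on the right.

What are the two molecules on the left? The nitrile oxide carries an acetyl group on C5, and its chain runs C5, N6, O3, with a formal positive charge on N6 and a formal negative charge on O3. The alkyne is an ethynylpyridine: C9 is bonded to the ring carbon next to the pyridine nitrogen, and C8 is the alkyne end, bearing a hydrogen.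

What stands on the right? An isoxazole, a ring of five atoms in the sequence O3, N6, C5, C8, C9, with no formal charge on N6 or O3. The acetyl group is on C5, the pyridine ring on C9, and the hydrogen on C8.

Each reaction energy is taken between the separate, relaxed molecules of the two sides; all energies are electronic energies in the gas phase; the geometries come from B3LYP-D3(BJ)/def2-SVP and stay the same at both levels.

For this step the calculation gives a reaction energy of -88.6 kcal/mol at B3LYP-D3(BJ)/def2-SVP and of -92.0 kcal/mol at ωB97M-V/def2-TZVP; that is a shift of -3.4 kcal/mol.

Over 231 counted steps of this class, the shift has its median at -3.5 kcal/mol; -4.5 kcal/mol to -2.6 kcal/mol holds eight of ten; this step, one of those counted, lies inside that span.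

For a further step in this class, the reaction energy at ωB97M-V/def2-TZVP is estimated as the one at B3LYP-D3(BJ)/def2-SVP less 3.5 kcal/mol, with a margin of 1.0 kcal/mol, as far as that span reaches from the median; the margin tells how well the one level can stand in for the other in this class, not how accurate either is.

This step by the rule: -88.6 kcal/mol less 3.5 kcal/mol comes to -92.1 kcal/mol; the value computed at ωB97M-V/def2-TZVP is -92.0 kcal/mol; the difference, 0.1 kcal/mol, is inside the margin.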